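Notes to self on the propene insertion, `[H]/N=[CH:7]\[CH:8]=O.C[CH:9]=[CH2:1]>>[H]/N=[CH:7]\[C@H:9](C)[CH2:1][CH:8]=O`. Start with what sits where. In `[H]/N=[CH:7]\[CH:8]=O` the carbon C7 carries the imine nitrogen and C8 is the formyl carbon with its oxygen, and the two are joined by a single bond. In `C[CH:9]=[CH2:1]` the carbon C1 is the unsubstituted methylene end and C9 bears the methyl group. In the product `[H]/N=[CH:7]\[C@H:9](C)[CH2:1][CH:8]=O` the imine and the aldehyde are both still there, now separated by the two former alkene carbons. Two bonds form, C9-C7 and C1-C8. One bond breaks, C8-C7. C9-C1 drops to a single bond. The reacting atoms make a ring of four atoms at the transition state.

What would one expect from the drawing alone? The forecaster reasoned that swapping a sigma bond and a pi bond for two new sigma bonds through four centres should cost a great deal of energy, even with some help that the neighbouring imine and carbonyl might lend to the stretching bond. It reasoned that the formyl carbon should turn cation-like as the bond to C7 stretches, while C7 should take on carbanion character next to nitrogen. The forecaster argued that the formyl carbon would attack the open methylene end, which should leave positive charge on the methyl-bearing carbon. The closure of C9 onto C7 was expected to come only afterwards. With the breaking and one bond making under way and the other bond still open, the forecaster judged that the saddle would be central. It also pictured a separate second phase for the closure, so the path was expected to run in two stages.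

Now the calculation. Conventions for these notes: energies are given in electronic energy at B3LYP-D3(BJ)/def2-SVP in the gas phase, unless something else is named, and a barrier is counted from the complex of the two partners; bond orders are Wiberg bond orders in the IAO basis.

Where is the top of the path, and where do the four ring atoms stand there? The thing to look at is how close the formyl carbon has come to C1 next to how open the other two contacts are: 46% into the stretch of the path in which the bonds change, the electronic energy at B3LYP-D3(BJ)/def2-SVP in the gas phase stands at 53.9 kcal/mol above the complex of the two partners; C9-C7 is 2.25 Å long (bond order 0.23), C1-C8 is 1.65 Å long (0.73), C8-C7 is 1.79 Å long (0.60). On location, the blind forecast that the transition state would be central holds: judged by how far the bond changes have come, the transition state is central.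

How high is that? The saddle point corresponds to a barrier in electronic energy above the complex of the two partners at B3LYP-D3(BJ)/def2-SVP in the gas phase that comes to 53.9 kcal/mol. A single-point check on the same geometry yields a barrier in electronic energy above the complex of the two partners at ωB97M-V/def2-TZVP//B3LYP-D3(BJ)/def2-SVP in the gas phase that comes to 55.1 kcal/mol. For the height, the blind forecast of 60.0 kcal/mol for the barrier in electronic energy above the complex of the two partners at B3LYP-D3(BJ)/def2-SVP in the gas phase came out 6.1 kcal/mol too high.

Next question: do the two new bonds come one after the other? The midpoints of change are the useful markers. C1-C8 reaches half of its change at 34% of the stretch of the path in which the bonds change, and C9-C7 reaches half of its change at 62% of that stretch. The blind forecast that C1-C8 would change before C9-C7 along the path holds: along the path C1-C8 changes before C9-C7.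

Then the product end, where the item to check is the contact between the methyl-bearing carbon and the imine carbon, and what remains between C7 and C8: 97% into the stretch of the path in which the bonds change, the electronic energy at B3LYP-D3(BJ)/def2-SVP in the gas phase stands at 7.4 kcal/mol above the complex of the two partners; C9-C7 is 1.75 Å long (bond order 0.86), C1-C8 is 1.50 Å long (0.99), C8-C7 is 2.34 Å long (0.05).

Last, the overall form of the path: the blind forecast that the path would run in two stages does not hold: the path runs in one stage.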